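I read the drawing and keep to the reacting atoms: `FC(F)(F)/[C:6](=[CH:1]/[CH:2]=[CH:9]\[CH:5]=[CH2:8])[CH2:4]C(F)(F)F>>FC(F)(F)[C:6](/[CH:1]=[CH:2]\[CH:9]=[CH:5]/[CH3:8])=[CH:4]\C(F)(F)F`. C4 carries H4 and a trifluoromethyl group. Its neighbour C6 carries a second trifluoromethyl group. C8 is a methylene end. As drawn, from left to right, this step is a [1,7]-sigmatropic hydrogen shift. I walk along the chain: C4, C6, C1, C2, C9, C5, C8. H4-C4 breaks and H4-C8 forms. C6-C1, C2-C9 and C5-C8 each drop to a single bond. C4-C6, C1-C2 and C9-C5 each rise to a double bond. C8 becomes part of a methyl group.

How high is the climb? The forecaster reasoned that the trifluoromethyl group on C4 would make H4-C4 slightly easier to stretch. It thought the trifluoromethyl group on C6 would add little to the barrier.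

Where does the step lead? The forecaster expected the product triene to be the more substituted one. It reasoned that a trifluoromethyl group on an alkene carbon would be a mild penalty. It judged that the gain from turning the methylene end into a methyl group on an alkene carbon would outweigh that penalty. It concluded that the step should run downhill.

I fix the convention now: unless something else is named, an energy here is an electronic energy at ωB97M-V/def2-TZVP on geometries from B3LYP-D3(BJ)/def2-SVP in the gas phase, and a barrier is counted from the reactant at its lowest located minimum. The calculation gives a 33.2 kcal/mol barrier in electronic energy above the reactant at its lowest located minimum at ωB97M-V/def2-TZVP//B3LYP-D3(BJ)/def2-SVP in the gas phase. The blind forecast of 23.0 kcal/mol for the barrier in electronic energy above the reactant at its lowest located minimum at ωB97M-V/def2-TZVP//B3LYP-D3(BJ)/def2-SVP in the gas phase was 10.2 kcal/mol too low.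

I go through the kinds of energy one at a time. Zero-point energy is the vibrational energy that a molecule keeps even at absolute zero. With that term I reach a 30.5 kcal/mol barrier in electronic energy with zero-point energy above the reactant at its lowest located minimum at ωB97M-V/def2-TZVP//B3LYP-D3(BJ)/def2-SVP in the gas phase. Enthalpy comes next, and I note a 29.6 kcal/mol barrier in enthalpy above the reactant at its lowest located minimum at ωB97M-V/def2-TZVP//B3LYP-D3(BJ)/def2-SVP in the gas phase. Free energy brings a 32.7 kcal/mol barrier in free energy (harmonic, 1 atm) above the reactant at its lowest located minimum at ωB97M-V/def2-TZVP//B3LYP-D3(BJ)/def2-SVP in the gas phase. The low modes get their own treatment in a 31.8 kcal/mol barrier in free energy (low modes after Grimme, 1 atm) above the reactant at its lowest located minimum at ωB97M-V/def2-TZVP//B3LYP-D3(BJ)/def2-SVP in the gas phase. The standard state is my last switch, and I write down a 32.7 kcal/mol barrier in free energy (harmonic, 1 M) above the reactant at its lowest located minimum at ωB97M-V/def2-TZVP//B3LYP-D3(BJ)/def2-SVP in the gas phase, then a 31.8 kcal/mol barrier in free energy (low modes after Grimme, 1 M) above the reactant at its lowest located minimum at ωB97M-V/def2-TZVP//B3LYP-D3(BJ)/def2-SVP in the gas phase.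

Now the starting point of the count. The minimum at the reactant end of the path is a zero of its own. From there I find a 26.3 kcal/mol barrier in electronic energy above the minimum at the reactant end of the path at ωB97M-V/def2-TZVP//B3LYP-D3(BJ)/def2-SVP in the gas phase.

Last, the destination. The path ends show a reaction energy of 4.6 kcal/mol in electronic energy between the minima at the two ends of the path at ωB97M-V/def2-TZVP//B3LYP-D3(BJ)/def2-SVP in the gas phase. I also have a reaction energy of 3.6 kcal/mol in electronic energy between the minima at the two ends of the path at B3LYP-D3(BJ)/def2-SVP in the gas phase. The relaxed molecules show a reaction energy of 9.9 kcal/mol in electronic energy between the separate, relaxed molecules of the two sides at ωB97M-V/def2-TZVP//B3LYP-D3(BJ)/def2-SVP in the gas phase. The blind forecast of -5.0 kcal/mol for the reaction energy in electronic energy between the separate, relaxed molecules of the two sides at ωB97M-V/def2-TZVP//B3LYP-D3(BJ)/def2-SVP in the gas phase was 14.9 kcal/mol too low.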